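What could the forecaster see? The two structures, the bond that changes, the level, the medium and the question asked. What could it not see? Any number of the calculation. I take the same seat and start from the drawing.

`Cc1c[c:8]([N:9]=[N+:1]=[N-:2])[n:5]cn1>>Cc1c[c:8]2[n:9][n:1][n:2][n:5]2cn1`

The step drawn here, read from left to right, is an azide-tetrazole ring closure.

I read the left side first. C8 is a ring carbon and carries the chain N9, N1, N2. N5 is the ring nitrogen bonded to C8. The ring has six members, two of them nitrogen, and bears a methyl group. Now the right side. N2 is bonded to N5. That is the new bond, N5-N2. The product has a five-membered ring of four nitrogens and one carbon, fused to the six-membered ring. Nothing breaks as drawn. The chain end and the ring nitrogen must meet. I commit to that much.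

Now the forecaster's line of thought. The forecaster pictured the lone pair on N5 attacking N2. It expected the azide chain to bend on the approach. The forecaster judged the ring to be poor in electrons. The lone pair should then be a weak nucleophile. The forecaster expected a barrier raised somewhat by that weak nucleophile. It expected a partial bond at the saddle point, short of the final single bond. The forecaster reasoned that the distance would have moved to about the middle between contact and product bond. It thought the gain from the new ring would be only partly developed. The forecaster concluded that the transition state would be central.

I turn to the calculation. What follows is electronic energy at ωB97M-V/def2-TZVP on geometries from B3LYP-D3(BJ)/def2-SVP in the gas phase wherever nothing else is named, with each barrier counted from the minimum at the reactant end of the path. Is there one saddle point between the two ends? The path has a single stage. The saddle point carries a single imaginary frequency of 273i cm-1. How high is it? In the calculation the ring closure costs a barrier of 20.6 kcal/mol in electronic energy above the minimum at the reactant end of the path at ωB97M-V/def2-TZVP//B3LYP-D3(BJ)/def2-SVP in the gas phase. The blind forecast of 21.0 kcal/mol for the barrier in electronic energy above the minimum at the reactant end of the path at ωB97M-V/def2-TZVP//B3LYP-D3(BJ)/def2-SVP in the gas phase came out 0.4 kcal/mol too high, which counts as a hit. And the other end of the path? The closed ring comes with a reaction energy in electronic energy between the minima at the two ends of the path at ωB97M-V/def2-TZVP//B3LYP-D3(BJ)/def2-SVP in the gas phase that comes to -0.8 kcal/mol.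

Now the new bond itself. The product holds an N5-N2 distance of 1.36 Å at the product end of the path. At the saddle point I find an N5-N2 distance of 1.96 Å at the transition state. The forecast of 2.05 Å for N5-N2 came out 0.09 Å too long, which counts as a hit.

Next, the electrons. By bond order is meant the Wiberg bond order in the IAO basis, by charge the IAO charge, at B3LYP-D3(BJ)/def2-SVP. I begin with the two nitrogens that meet. For the ring nitrogen I note N5 with a charge of -0.35 e at the reactant end of the path and then N5 with a charge of -0.21 e at the transition state. For the chain end I note N2 with a charge of -0.11 e at the reactant end of the path and then N2 with a charge of -0.05 e at the transition state. Now the bonds at the saddle point. I read N5-N2 with a bond order of 0.46, and beside it C8-N9 with a bond order of 1.22 and N1-N2 with a bond order of 2.10. N5-N2 has made 39% of its change in bond order. Where does that place the saddle point on the path? The blind forecast that the transition state would be central does not hold: the transition state is early.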